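The forecaster could see the drawn step, `COc1cccc([C:5]2=[CH:8][CH:2]=[CH:7][C@@H:6]2[SiH3:3])c1>>COc1cccc([C@@:5]2([SiH3:3])[CH:8]=[CH:2][CH:7]=[CH:6]2)c1`, with the bonds that change, the level and the medium. It could see no number of the calculation.

What do the structures say by themselves? The drawing holds a five-membered carbon ring that carries a silyl group and an aryl ring. In the reactant Si3 stands on C6, a saturated ring carbon, and its neighbour C5 carries the aryl ring on a double bond. In the product Si3 and the aryl ring both stand on C5, which is now the saturated ring carbon. The Si3-C6 bond breaks and the Si3-C5 bond forms. C5-C8 and C2-C7 drop to single bonds, and C6-C7 and C8-C2 rise to double bonds. The step drawn here, read from left to right, is a [1,5]-sigmatropic shift of a silyl group around a cyclopentadiene ring.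

What should the passage of the silicon look like? The forecaster pictured the silyl group bridging the C5-C6 edge, with both distances stretched beyond a normal single bond. It reasoned that silicon is large and polarisable and tolerates a bridged arrangement. The forecaster concluded that the silyl group should move easily.

Which end should the saddle point resemble? The forecaster argued that the aryl group would lose its conjugation with the diene once C5 became saturated. It concluded that the product should lie above the reactant and that the transition state should therefore be late. It expected the forming Si3-C5 bond to be a little shorter than in a symmetric shift. It expected the breaking Si3-C6 bond to be somewhat longer, with the two distances staying close to one another.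

What kind of path joins the two ends? In the calculation the transition state has a single imaginary frequency of 330i cm-1, and along the path the bonds change in one stage.

How long are the two bonds to silicon? Take the bond that breaks. The path opens with an Si3-C6 distance of 1.92 Å at the reactant end of the path and reaches an Si3-C6 distance of 2.18 Å at the transition state. The forecast of 2.30 Å for Si3-C6 was 0.12 Å too long, which counts as a hit.

On the other side, the path closes with an Si3-C5 distance of 1.95 Å at the product end of the path and passes through an Si3-C5 distance of 2.16 Å at the transition state. The forecast of 2.25 Å for Si3-C5 was 0.09 Å too long, which counts as a hit. Si3-C5 at the transition state, 2.16 Å, and Si3-C6, 2.18 Å, are about the same.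

How far have the bonds come? Bond orders are Wiberg bond orders in the IAO basis and charges are IAO charges, at B3LYP-D3(BJ)/def2-SVP. The bonds to silicon carry a bond order of 0.41 for Si3-C5 at the transition state and a bond order of 0.41 for Si3-C6. Around the ring the optimised structure carries a bond order of 1.36 for C6-C7 and a bond order of 1.47 for C8-C2. Beside them stand a bond order of 1.28 for C5-C8 and a bond order of 1.42 for C2-C7. Si3-C5 has made 53% of its change in bond order, and Si3-C6 has made 54% of its change in bond order. The two forming and breaking bonds have made 53% of their change in bond order on average. The blind forecast that the transition state would be late does not hold: the saddle point is central.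

And the charges on the three atoms of the shift? The path opens with 0.65 e on Si3 at the reactant end of the path, -0.36 e on C6 and -0.01 e on C5. Next stand 0.69 e on Si3 at the transition state, -0.24 e on C6 and -0.10 e on C5.

What remains is the energy of the step. Energies are given in electronic energy at B3LYP-D3(BJ)/def2-TZVP//B3LYP-D3(BJ)/def2-SVP in the gas phase, unless something else is named, and a barrier is counted from the reactant at its lowest located minimum. The two ends of the step differ by a reaction energy in electronic energy between the separate, relaxed molecules of the two sides at B3LYP-D3(BJ)/def2-TZVP//B3LYP-D3(BJ)/def2-SVP in the gas phase that comes to 7.1 kcal/mol. The climb comes out as a 16.6 kcal/mol barrier in electronic energy above the reactant at its lowest located minimum at B3LYP-D3(BJ)/def2-TZVP//B3LYP-D3(BJ)/def2-SVP in the gas phase. The blind forecast of 16.0 kcal/mol for the barrier in electronic energy above the reactant at its lowest located minimum at B3LYP-D3(BJ)/def2-TZVP//B3LYP-D3(BJ)/def2-SVP in the gas phase was 0.6 kcal/mol too low, which counts as a hit.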